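Bonds that change in `C1CC1/[CH:9]=[S+:2]/[O-:3].C[C:4]#[C:1]Br>>C[C:4]1=[C:1](Br)[O:3][S:2][C@H:9]1C1CC1`: C9-C4 and O3-C1 form. C9-S2 drops to a single bond. C4-C1 is a triple bond on the left and a double bond on the right, with the methyl group on C4 and the bromine on C1. On the other partner, C9 carries the cyclopropyl group and a hydrogen, S2 stands between C9 and O3, and the formal charges are plus on S2 and minus on O3. Neither charge is left in the drawn product. There, C4, C1, O3, S2 and C9 close a five-membered ring, with C4 bonded to C9 and C1 bonded to O3. The step drawn here, read from left to right, is a 1,3-dipolar cycloaddition of a sulfine (a thiocarbonyl oxide) to an alkyne. At the saddle point the reacting atoms form a ring of five atoms.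

That saddle point and the minima on both sides were optimised at B3LYP-D3(BJ)/def2-SVP in gas phase, and every other level below is a single point on those geometries. That leaves three things to pin down. How high is the barrier at the geometry's own level? What do the other levels give for this saddle point? And how far does each one stand from the geometry's own level?

Convention for these notes: energies are given in electronic energy at B3LYP-D3(BJ)/def2-SVP in the gas phase, unless something else is named, and a barrier is counted from the separated molecules. The optimised saddle point itself comes with a barrier in electronic energy above the separated molecules at B3LYP-D3(BJ)/def2-SVP in the gas phase that comes to 14.5 kcal/mol. A first single point, with the basis set swapped, brings a barrier in electronic energy above the separated molecules at B3LYP-D3(BJ)/6-31G(d)//B3LYP-D3(BJ)/def2-SVP in the gas phase that comes to 14.2 kcal/mol. A second swap of the basis set brings a barrier in electronic energy above the separated molecules at B3LYP-D3(BJ)/def2-TZVP//B3LYP-D3(BJ)/def2-SVP in the gas phase that comes to 21.8 kcal/mol. The last level changes the functional and the basis set in one go, and there the calculation has a barrier in electronic energy above the separated molecules at M06-2X/def2-TZVP//B3LYP-D3(BJ)/def2-SVP in the gas phase that comes to 25.1 kcal/mol.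

Now the whole step, from the two separated partners to the ring. The optimised minima give a reaction energy of -65.5 kcal/mol in electronic energy between the separate, relaxed molecules of the two sides at B3LYP-D3(BJ)/def2-SVP in the gas phase. The first basis set swap comes with a reaction energy of -64.9 kcal/mol in electronic energy between the separate, relaxed molecules of the two sides at B3LYP-D3(BJ)/6-31G(d)//B3LYP-D3(BJ)/def2-SVP in the gas phase. The second swap brings a reaction energy of -47.6 kcal/mol in electronic energy between the separate, relaxed molecules of the two sides at B3LYP-D3(BJ)/def2-TZVP//B3LYP-D3(BJ)/def2-SVP in the gas phase. The level with both swapped ends on a reaction energy of -53.1 kcal/mol in electronic energy between the separate, relaxed molecules of the two sides at M06-2X/def2-TZVP//B3LYP-D3(BJ)/def2-SVP in the gas phase.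

Last, the differences from the geometry's own level, for the barrier alone and in the same order of levels. For the first basis set swap, set against B3LYP-D3(BJ)/def2-SVP, B3LYP-D3(BJ)/6-31G(d)//B3LYP-D3(BJ)/def2-SVP moves the barrier, counted from the separated molecules, by 0.3 kcal/mol, which counts as about the same, both in electronic energy in the gas phase. For the second, set against B3LYP-D3(BJ)/def2-SVP, B3LYP-D3(BJ)/def2-TZVP//B3LYP-D3(BJ)/def2-SVP raises the barrier, counted from the separated molecules, by 7.3 kcal/mol, both in electronic energy in the gas phase. And for the level with both swapped, set against B3LYP-D3(BJ)/def2-SVP, M06-2X/def2-TZVP//B3LYP-D3(BJ)/def2-SVP raises the barrier, counted from the separated molecules, by 10.6 kcal/mol, both in electronic energy in the gas phase.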